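Groups around the reacting atoms in `CC(C)(C)C[S:5][O:2][CH2:8][C:9]#[CH:3]>>CC(C)(C)C[S@:5]([CH:3]=[C:9]=[CH2:8])=[O:2]`: S5 carries a methylene group, and that methylene bears a tert-butyl group. O2 sits between S5 and C8. C8 is a methylene carbon whose other neighbour is C9. C9 is joined by a triple bond to C3, the terminal alkyne carbon, which bears one hydrogen. The reactant is an open chain with sulfur and oxygen singly bonded in the middle of it. One step takes it to the product, and at the transition state the reacting atoms C3, C9, C8, O2 and S5 form a ring of five atoms. C3-S5 forms, joining the terminal alkyne carbon to sulfur, and C8-O2 breaks, cutting the oxygen away from its methylene. C9-C8 rises to a double bond, C3-C9 goes from a drawn triple bond to a drawn double bond, and O2-S5 rises to a double bond. In the product S5 bears C3 and a doubly bonded oxygen, and the methylene C8 stands at the end of a run of two double bonds.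

38 reactions that we have computed ourselves make up a card (the numbers of one class's reactions, counted together) of this reaction's class: each is, as drawn, a [2,3]-sigmatropic rearrangement of a propargylic sulfenate to an allenyl sulfoxide; these reactions all start from a prop-2-ynyl sulfenate whose sulfur stands on a CH2 group. Energies are electronic energies at ωB97M-V/def2-TZVP//B3LYP-D3(BJ)/def2-SVP in the gas phase; a barrier counts from the minimum at the reactant end of the path. On the card the middle eight tenths of the barriers run from 22.3 kcal/mol to 24.0 kcal/mol, around a median of 23.1 kcal/mol. With each member left out in turn, the median of the others misses its barrier by 0.5 kcal/mol on the mean and comes within two kcal/mol for 100% of them. This reaction's own estimate, made without it, is 23.2 kcal/mol. 23.1 kcal/mol is the barrier from this reaction's own calculation. This reaction's barrier falls inside the span of eight of ten of the card's barriers. The estimate is 0.1 kcal/mol too high; this miss is smaller than the card's mean error, 0.5 kcal/mol. At the saddle point, eight of ten of the card's reactions show C3-S5 at 2.27 Å to 2.37 Å; estimate 2.32 Å, calculation 2.27 Å; eight of ten of the card's reactions show C8-O2 at 1.83 Å to 1.94 Å; estimate 1.87 Å, calculation 1.86 Å.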